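`CC(C)(C)[C@@H:2]([F:3])[CH2:8][SiH3:4]`

Which bonds change in the step drawn below, and what barrier does the calculation give for it? On C2 sit the fluorine F3, a tert-butyl group and one hydrogen, and the fourth bond of C2 goes to C8, which makes C2 a stereocentre. C8 is a methylene carbon, and it carries the silyl group, whose silicon Si4 bears three hydrogens. The reaction as drawn is `CC(C)(C)[C@@H:2]([F:3])[CH2:8][SiH3:4]>>CC(C)(C)[CH:2]=[CH2:8].[F:3][SiH3:4]`. As drawn, from left to right, this step is a four-centre beta-elimination of a 2-substituted ethylsilane.

The reactant `CC(C)(C)[C@@H:2]([F:3])[CH2:8][SiH3:4]` is one neutral open-chain molecule. Its reacting atoms form the connected chain F3, C2, C8, Si4, with F3 on one carbon and Si4 on the neighbouring carbon. In the reactant, F3 and Si4 share no bond. The drawing asks for two bonds to break, C2-F3 and Si4-C8, and for one bond to form, Si4-F3. C8-C2, a single bond in the reactant, rises to a double bond. The tert-butyl group appears unchanged on the right-hand side, and so does every hydrogen on its atom: no hydrogen changes partner. No atom carries a formal charge on either side.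

Two neutral molecules stand on the right. In `[CH2:8]=[CH:2]C(C)(C)C` the new feature is the double bond C8-C2, with C2 now bearing the tert-butyl group and one hydrogen, and with the stereocentre at C2 lost. In `[F:3][SiH3:4]` the new feature is the bond Si4-F3, with Si4 now bearing F3 and its three hydrogens.

Geometries from B3LYP-D3(BJ)/def2-SVP; on them electronic energies in the gas phase, barriers from the reactant at its lowest located minimum. 32.2 kcal/mol at B3LYP-D3(BJ)/def2-SVP, 29.6 kcal/mol at ωB97M-V/def2-TZVP: this step's barrier moves by -2.6 kcal/mol between the two. The 86 steps of its class computed alike show +1.5 kcal/mol in the median for that change, eight of ten between -2.0 kcal/mol and +2.8 kcal/mol: this step lies under the lower end of that span. In eight of ten or more of these steps the class's median, added to the barrier at B3LYP-D3(BJ)/def2-SVP, gave the barrier at ωB97M-V/def2-TZVP to within 3.5 kcal/mol: on a next step of the class computed alike allow for that much. For this step the sum is 33.7 kcal/mol and the barrier at ωB97M-V/def2-TZVP 29.6 kcal/mol: 4.1 kcal/mol apart, outside the allowance; with nothing added the two barriers lie 2.6 kcal/mol apart; this step is one of the 86 steps counted.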